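Look at what sits on the reacting atoms in `[CH:9]#[N+:2][NH-:1].CC[C:4]#[C:3]C(=O)OC>>CC[c:4]1[cH:9][n:2][nH:1][c:3]1C(=O)OC`. The alkyne `CC[C:4]#[C:3]C(=O)OC` carries a different group at each end of its triple bond: C3 bears a methyl ester group, attached through the carbonyl carbon of the ester, and C4 bears an ethyl group, attached through its methylene end. The partner `[CH:9]#[N+:2][NH-:1]` is a chain of three heavy atoms, C9, N2 and N1. C9 at one end carries one hydrogen, N1 at the other end carries one hydrogen, and N2 in the middle carries neither hydrogen nor any other group. Neither end of that chain bears a carbon substituent. As drawn, N2 has a formal positive charge, N1 has a formal negative charge, and C9 and N2 are joined by a triple bond.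

As drawn, from left to right, this step is a 1,3-dipolar cycloaddition of a nitrile imine to an alkyne.

Now trace the atoms from left to right. Two new bonds are needed, and the labels say where they go. C9-C4 forms between the carbon end of the chain and the alkyne carbon that bears the ethyl group. N1-C3 forms between the nitrogen end of the chain and the alkyne carbon that bears the ester group. No bond is drawn as breaking. The two triple bonds, C9-N2 and C4-C3, stand on the left, and on the right both are bonds of a ring. That ring, in the product `CC[c:4]1[cH:9][n:2][nH:1][c:3]1C(=O)OC`, has five atoms, and going round it they run C4, C9, N2, N1, C3. N2 and N1 remain neighbours. The product as drawn has no formal charges.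

The groups keep their places. The ethyl group stays on C4, which now has C9 as a neighbour, and C9 keeps its hydrogen. The methyl ester group stays on C3, which now has N1 as a neighbour, and N1 keeps its hydrogen. The ester group therefore stands on the ring carbon next to the nitrogen that bears hydrogen, and N2 carries no hydrogen. At the saddle point of this step, the reacting atoms C9, N2, N1, C3 and C4 form a ring of five atoms.

How far a bond has come means the share that it has made of its change in Wiberg bond order between the path's two ends; energies are electronic, at B3LYP-D3(BJ)/def2-SVP, in the gas phase, counted from the complex of the two partners. 14.2 kcal/mol is the barrier, -104.3 kcal/mol the reaction energy. At the saddle point C9-C4 measures 2.25 Å (bond order 0.27) and N1-C3 measures 2.47 Å (bond order 0.17). On the mean the two forming bonds have come 17% of their way at the saddle point; the 149 steps of its class computed alike show a median of 15%, eight of ten between 13% and 17%: this step lies at the upper edge of that span. Up to a reaction energy of -107.9 kcal/mol, their median, these steps make up the more downhill half, with saddle points at a median of 14%; the other half at 16%: in this class the two halves do not part clearly; this step is of the less downhill half. Three classes, computed alike and ordered by their median reaction energies, each with that median and, behind it, the median of how far the bonds have come at its saddle points: this step's own class, 149 steps: -107.9 kcal/mol, 15%; 66 steps of the kind a transfer of two hydrogens from formic acid to a carbonyl group, drawn as one step: -17.7 kcal/mol, 42%; 508 steps of the kind a [1,5]-sigmatropic hydrogen shift: -3.4 kcal/mol, 49%.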